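What happens to the atoms in this step, and how far apart do its barriers lie when the energy is computed in two ways?

Begin with the groups that sit on and next to the reacting atoms, as drawn in `C[Si](C)(C)[C:4](=[CH2:1])[CH2:5][Se@@:9](C)=[O:2]>>C[Si](C)(C)[C:4]([CH2:1][O:2][Se:9]C)=[CH2:5]`.

The step drawn here, read from left to right, is a [2,3]-sigmatropic rearrangement of an allylic sulfoxide or selenoxide (the Mislow-Evans type).

Take the reactant from the carbon end. C1 is a methylene end, double-bonded to C4. C4 stands between two methylene carbons and carries a trimethylsilyl group, so silicon sits on the middle carbon of the three-carbon chain C1, C4, C5. C5 is a methylene carbon too, and its other heavy neighbour is the selenium atom Se9. Besides C5, Se9 bears a methyl group and the oxygen O2, drawn with a double bond, and the drawing gives Se9 a defined configuration.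

Now the changes, one bond at a time. One new bond forms: C1-O2, which joins the methylene end to the oxygen. One bond breaks: C5-Se9, which takes the selenium off the carbon chain. C4-C5 rises to a double bond. C1-C4 drops to a single bond. Se9-O2 drops to a single bond as well. At the saddle point the reacting atoms C1, C4, C5, Se9 and O2 form a ring of five atoms.

What is new in the product is the oxygen bridge between C1 and Se9, with Se9 bearing O2 and its methyl group, and C5 standing as the methylene end of the double bond at C4, which keeps the trimethylsilyl group.

Both barriers are electronic energies in the gas phase, counted from the reactant at its lowest located minimum, on geometries from B3LYP-D3(BJ)/def2-SVP. At B3LYP/def2-SVP this step's barrier is 12.4 kcal/mol, at B3LYP-D3(BJ)/def2-SVP 13.0 kcal/mol: a move by +0.6 kcal/mol. For that change the class's median is -0.8 kcal/mol over 63 steps computed alike; eight of ten lie between -1.4 kcal/mol and 0.0 kcal/mol; this step lies over the upper end of that span. In eight of ten or more of these steps the class's median, added to the barrier at B3LYP/def2-SVP, gave the barrier at B3LYP-D3(BJ)/def2-SVP to within 0.8 kcal/mol: on a next step of the class computed alike allow for that much. For this step the sum is 11.6 kcal/mol and the barrier at B3LYP-D3(BJ)/def2-SVP 13.0 kcal/mol: 1.4 kcal/mol apart, outside the allowance; taken as it is, the barrier at B3LYP/def2-SVP misses that at B3LYP-D3(BJ)/def2-SVP by 0.6 kcal/mol; this step is itself among the 63 steps counted.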